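Which bonds have to break and which have to be made in `C[C@@H:1]1[CH:4]=[C:6](C2CC2)[CH2:8][C:3](=O)[O:9]1>>C/[CH:1]=[CH:4]\[C:6](C1CC1)=[CH2:8].O=[C:3]=[O:9]`? C8-C3 breaks and C1-O9 breaks. C8-C6 rises to a double bond, C4-C1 rises to a double bond and O9-C3 rises to a double bond, while C6-C4 drops to a single bond. No bond forms between atoms that were apart in the reactant.

The reactant is a ring of six atoms. A methyl group stands on C1 and a cyclopropyl group on C6, and both stay where they are. C3 leaves with both its oxygens as `O=C=O`, and C1, C4, C6 and C8 remain in the diene `C=C(/C=C\C)C1CC1`.

As drawn, from left to right, this step is a retro-hetero-Diels-Alder loss of carbon dioxide from a 3,6-dihydro-2-pyranone to a diene.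

That settles what changes. It leaves open how high the saddle point between the two ends stands, and whether one number can serve as its height. What follows is electronic energy at ωB97M-V/def2-TZVP on geometries from B3LYP-D3(BJ)/def2-SVP in the gas phase wherever nothing else is named, with each barrier counted from the reactant at its lowest located minimum. The climb to that saddle point comes out as a 44.6 kcal/mol barrier in electronic energy above the reactant at its lowest located minimum at ωB97M-V/def2-TZVP//B3LYP-D3(BJ)/def2-SVP in the gas phase.

Does this height stay put once the vibrations of the molecule enter the count? With the zero-point term included, the saddle point stands at a 42.3 kcal/mol barrier in electronic energy with zero-point energy above the reactant at its lowest located minimum at ωB97M-V/def2-TZVP//B3LYP-D3(BJ)/def2-SVP in the gas phase.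

What happens on the step to enthalpy? Going from electronic energy to enthalpy at B3LYP-D3(BJ)/def2-SVP in the gas phase lowers the barrier, counted from the reactant at its lowest located minimum, by 2.2 kcal/mol.

Free energy is the next question. The harmonic treatment places the saddle point at a 42.6 kcal/mol barrier in free energy (harmonic, 1 atm) above the reactant at its lowest located minimum at ωB97M-V/def2-TZVP//B3LYP-D3(BJ)/def2-SVP in the gas phase.

What changes when the low modes are treated apart? The saddle point then stands at a 42.3 kcal/mol barrier in free energy (low modes after Grimme, 1 atm) above the reactant at its lowest located minimum at ωB97M-V/def2-TZVP//B3LYP-D3(BJ)/def2-SVP in the gas phase.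

One choice remains open. A standard state is the reference concentration or pressure at which every species is taken to stand when a free energy is quoted, and for dissolved species that reference is a fixed molar concentration.

What does this reference do to the height of the saddle point? The harmonic treatment now places it at a 42.6 kcal/mol barrier in free energy (harmonic, 1 M) above the reactant at its lowest located minimum at ωB97M-V/def2-TZVP//B3LYP-D3(BJ)/def2-SVP in the gas phase. With the low modes treated apart, it stands at a 42.3 kcal/mol barrier in free energy (low modes after Grimme, 1 M) above the reactant at its lowest located minimum at ωB97M-V/def2-TZVP//B3LYP-D3(BJ)/def2-SVP in the gas phase.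

Where does the step lead? The ends of the path carry a reaction energy in electronic energy between the minima at the two ends of the path at B3LYP-D3(BJ)/def2-SVP in the gas phase that comes to 2.5 kcal/mol. The same two ends also carry a reaction energy in electronic energy between the minima at the two ends of the path at ωB97M-V/def2-TZVP//B3LYP-D3(BJ)/def2-SVP in the gas phase that comes to 3.4 kcal/mol.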